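`Cl[C:8]#[N+:7][O-:9].CO[C:4]1=[CH:6]CCC1=O>>CO[C@@:4]12C(=O)CC[C@@H:6]1[C:8](Cl)=[N:7][O:9]2`

`Cl[C:8]#[N+:7][O-:9].C[C:4]1=[CH:6]CCC1=O>>C[C@:4]12C(=O)CC[C@H:6]1[C:8](Cl)=[N:7][O:9]2`

The two reactions shown share their class: either one, taken from left to right as drawn, is a 1,3-dipolar cycloaddition of a nitrile oxide to an alkene.

Same in both: the left-hand side pairs the nitrile oxide, with chlorine on C8, then N7, then O9, with a five-membered ring ketone whose ring double bond is C4-C6. C4 is the alkene carbon attached to the carbonyl carbon, and C6 carries a hydrogen. On the left, C8-N7 is drawn triple, with a formal plus on N7 and a formal minus on O9. The right-hand side of each reaction is one fused bicyclic molecule. New bonds: C8-C6 and O9-C4. C8-N7 drops to a double bond, C4-C6 drops to a single bond, and the formal charges on N7 and O9 are gone. The new five-membered ring runs through C4, C6, C8, N7 and O9 and shares C4-C6 with the ketone ring.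

The one change: the methoxy member has a methoxy group on C4, the methyl member a methyl group there. On both sides the group stands directly on C4, an atom whose bonds change: on the left an alkene carbon, on the right a ring-fusion carbon that also holds O9.

A difference of 1.0 kcal/mol or less is too close to call; above that, the lower reaction energy is the more negative or less positive one; the reaction energies compared are electronic ones, from the single level B3LYP-D3(BJ)/def2-SVP; the four numbers rest on the structures optimised in the gas phase; a reaction energy is, for both members, the difference between the separate, relaxed molecules of the two sides, left-hand side subtracted from right-hand side.

In the gas phase the reaction energy of the methoxy member is -50.3 kcal/mol and that of the methyl member -47.8 kcal/mol; the methoxy member's reaction energy is the lower of the two, by 2.5 kcal/mol.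

The methoxy member has a reaction energy of -48.9 kcal/mol in a conductor-like polarizable continuum model of toluene, the methyl member one of -47.8 kcal/mol, so that the methoxy member lies 1.1 kcal/mol lower.

Run the methyl member's reaction forwards and the methoxy member's backwards, on paper: the energy of that exchange is the methyl member's reaction energy less the methoxy member's.

On going from the gas phase to the conductor-like model of toluene the reaction energy of the methoxy member shifts by +1.4 kcal/mol, the one of the methyl member by 0.0 kcal/mol; the difference between the two changes by 1.4 kcal/mol, from +2.5 kcal/mol to +1.1 kcal/mol.

For 865 pairs from 961 reactions of the class, signs aside, the median is 0.4 kcal/mol for a reaction energy's shift and 0.3 kcal/mol for a difference's change, and 0.7 kcal/mol bounds the change in eight pairs out of ten; ranking is possible in the gas phase for 624 pairs: in the conductor-like model of toluene the ranking comes out the same in 589, opposite in none, too close to call in 35; this pair is part of that count.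

Looking ahead to the next pair of this class, take the difference as it stands in the gas phase and use that value in the conductor-like model of toluene: eight pairs out of ten stay within 0.7 kcal/mol; in 589 of the 624 ranked pairs the lower member stays the same; one reaction energy alone shifts by 0.4 kcal/mol in the median, more than the 0.3 kcal/mol of a difference but short of double; the 0.7 kcal/mol reflects how the differences scatter, not how accurate the continuum model is.

For this pair the rule is off by 1.4 kcal/mol, a miss outside the 0.7 kcal/mol that covers eight pairs in ten; and the methoxy member keeps the lower reaction energy from the gas phase to the conductor-like model of toluene.

How often such an estimate holds was counted on some computed cases of the class; for further cases it may hold less often.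

On the same geometries the more reliable ωB97M-V/def2-TZVP gives gas-phase reaction energies of -57.7 kcal/mol for the methoxy member and -55.1 kcal/mol for the methyl member.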